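Notes for later, on one saddle point and the many numbers that can be called its barrier.

Start from the drawing: `C1CCC(/[CH:3]=[CH:6]\[O:9][CH2:7][C:4]#[CH:8])C1>>C1CCC([C@H:3]([CH:8]=[C:4]=[CH2:7])[CH:6]=[O:9])C1`. C3 carries the cyclopentyl ring and a hydrogen, and it is double-bonded to C6. C6 carries a hydrogen and the oxygen O9. O9 is bonded to the methylene carbon C7, and C7 is joined to C4, the inner carbon of a triple bond whose outer end is C8, a terminal carbon with one hydrogen. On the right of the arrow, C3 bears the cyclopentyl ring, the aldehyde carbon C6 and the allene end C8. So C3-C8 forms and O9-C7 breaks. C6-O9 rises to a double bond, C7-C4 rises to a double bond, and C3-C6 drops to a single bond. C4-C8 is drawn triple on the left and double on the right. As drawn, from left to right, this step is a propargyl Claisen-type [3,3]-sigmatropic rearrangement to an allene. At the transition state the reacting atoms form a ring of six atoms.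

How high is the climb to that saddle point? And once a figure stands, what kind of energy is it, and from which zero is it counted?

Barriers are counted from the reactant at its lowest located minimum; unless something else is named they are given in electronic energy, in the gas phase, at ωB97M-V/def2-TZVP//B3LYP-D3(BJ)/def2-SVP. For this step the calculation arrives at a barrier in electronic energy above the reactant at its lowest located minimum at ωB97M-V/def2-TZVP//B3LYP-D3(BJ)/def2-SVP in the gas phase that comes to 31.1 kcal/mol.

Now through the kinds of energy. Zero-point energy is the vibrational energy that a molecule keeps even in its lowest vibrational state. Going from electronic energy to electronic energy with zero-point energy at B3LYP-D3(BJ)/def2-SVP in the gas phase lowers the barrier, counted from the reactant at its lowest located minimum, by 1.6 kcal/mol. The saddle point then carries a barrier in electronic energy with zero-point energy above the reactant at its lowest located minimum at ωB97M-V/def2-TZVP//B3LYP-D3(BJ)/def2-SVP in the gas phase that comes to 29.5 kcal/mol.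

What does enthalpy do to the climb? Going from electronic energy to enthalpy at B3LYP-D3(BJ)/def2-SVP in the gas phase lowers the barrier, counted from the reactant at its lowest located minimum, by 2.1 kcal/mol. The figure to note is a barrier in enthalpy above the reactant at its lowest located minimum at ωB97M-V/def2-TZVP//B3LYP-D3(BJ)/def2-SVP in the gas phase that comes to 29.0 kcal/mol.

And free energy? Going from electronic energy to free energy (harmonic, 1 atm) at B3LYP-D3(BJ)/def2-SVP in the gas phase raises the barrier, counted from the reactant at its lowest located minimum, by 1.5 kcal/mol. The saddle point stands at a barrier in free energy (harmonic, 1 atm) above the reactant at its lowest located minimum at ωB97M-V/def2-TZVP//B3LYP-D3(BJ)/def2-SVP in the gas phase that comes to 32.6 kcal/mol.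

How much hangs on the treatment of the low modes? Going from electronic energy to free energy (low modes after Grimme, 1 atm) at B3LYP-D3(BJ)/def2-SVP in the gas phase moves the barrier, counted from the reactant at its lowest located minimum, by 0.1 kcal/mol, which counts as about the same. The calculation has a barrier in free energy (low modes after Grimme, 1 atm) above the reactant at its lowest located minimum at ωB97M-V/def2-TZVP//B3LYP-D3(BJ)/def2-SVP in the gas phase that comes to 31.0 kcal/mol.

Next, the standard state, taken for each treatment of the low modes. The harmonic line carries a barrier in free energy (harmonic, 1 M) above the reactant at its lowest located minimum at ωB97M-V/def2-TZVP//B3LYP-D3(BJ)/def2-SVP in the gas phase that comes to 32.6 kcal/mol. The other line carries a barrier in free energy (low modes after Grimme, 1 M) above the reactant at its lowest located minimum at ωB97M-V/def2-TZVP//B3LYP-D3(BJ)/def2-SVP in the gas phase that comes to 31.0 kcal/mol.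

Now the starting point of the count: from where is the climb measured? Besides the zero used so far, the path has a zero of its own at its reactant end. Counted that way, the saddle point stands at a barrier in electronic energy above the minimum at the reactant end of the path at ωB97M-V/def2-TZVP//B3LYP-D3(BJ)/def2-SVP in the gas phase that comes to 31.1 kcal/mol.

Where does the step lead? The path ends with a reaction energy in electronic energy between the minima at the two ends of the path at ωB97M-V/def2-TZVP//B3LYP-D3(BJ)/def2-SVP in the gas phase that comes to -22.7 kcal/mol. The path also shows a reaction energy in electronic energy between the minima at the two ends of the path at B3LYP-D3(BJ)/def2-SVP in the gas phase that comes to -24.5 kcal/mol.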